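The bonds to be made and broken are read from `C[C:1](=[CH2:2])[C:7](c1ccc(Cl)cc1)=[N+:9]=[N-:8]>>C[C:1]1=[C:7](c2ccc(Cl)cc2)[N:9]=[N:8][CH2:2]1`: C2-N8 forms, and no pair of bonded atoms comes apart. As drawn, from left to right, this step is a 1,5-electrocyclisation of a vinyldiazo compound to a 3H-pyrazole. On the left stands a neutral open chain. C1 carries a methyl group, a double bond to the terminal methylene carbon C2, and a single bond to C7. C7 carries a para-chlorophenyl group and a double bond to N9, which is doubly bonded in turn to the terminal N8. Formally, N9 bears a positive charge and N8 a negative one. On the right stands a five-membered ring of three carbons and two adjacent nitrogens, with no formal charge on any atom. The new bond C2-N8 joins the two ends of the chain, making C2 the ring methylene between C1 and N8. C2-C1 drops to a single bond. C1-C7 rises to a double bond, which carries the methyl group at C1 and the para-chlorophenyl group at C7. The carbon-nitrogen double bond of the diazo unit drops to a single bond. One set of geometries, optimised at B3LYP-D3(BJ)/def2-SVP, serves both levels; electronic energies in the gas phase are used throughout; a reaction energy is the difference between the reactant and the product, each at its lowest located minimum. At B3LYP/def2-SVP this step's reaction energy is -11.4 kcal/mol; at B3LYP-D3(BJ)/def2-SVP it is -10.9 kcal/mol, a shift of +0.5 kcal/mol. For this class (97 counted steps), the shift has its median at +0.4 kcal/mol; 0.0 kcal/mol to +0.7 kcal/mol holds eight of ten; among those counted, this step lies inside that span. On a further step of the class, add 0.4 kcal/mol to its reaction energy at B3LYP/def2-SVP to estimate the one at B3LYP-D3(BJ)/def2-SVP, with a margin of 0.4 kcal/mol, as far as that span reaches from the median; that margin is on the change of level alone. Applied to this step, the rule turns -11.4 kcal/mol into -11.0 kcal/mol (plus 0.4 kcal/mol); at B3LYP-D3(BJ)/def2-SVP the calculation gives -10.9 kcal/mol; 0.1 kcal/mol apart, inside the margin.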